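`O=[C:9]1[CH2:1][C:6](Br)=[CH:5][C@@H:4](c2ccccc2)[O:8]1`

A bromine atom on C6 and a phenyl group on C4 are the substituents beside the reacting bonds in `O=[C:9]1[CH2:1][C:6](Br)=[CH:5][C@@H:4](c2ccccc2)[O:8]1>>O=[C:9]=[O:8].Br[C:6](=[CH2:1])/[CH:5]=[CH:4]\c1ccccc1`. As drawn, from left to right, this step is a retro-hetero-Diels-Alder loss of carbon dioxide from a 3,6-dihydro-2-pyranone to a diene. The reactant `O=[C:9]1[CH2:1][C:6](Br)=[CH:5][C@@H:4](c2ccccc2)[O:8]1` is a six-membered cyclic ester. C9 is its carbonyl carbon, bonded to the carbonyl oxygen, to the ring oxygen O8 and to C1. C1 is a methylene group lying between C9 and C6, and C6 is joined by a double bond to C5, which carries one hydrogen. C4 is a stereocentre with one hydrogen, and its bond to O8 closes the ring. Two bonds break: C1-C9 and C4-O8. C9, O8 and the carbonyl oxygen make up carbon dioxide `O=[C:9]=[O:8]`, in which O8-C9 rises to a double bond. The other fragment is the diene `[CH2:1]=[C:6](Br)/[CH:5]=[CH:4]\c1ccccc1`. In it, C1-C6 rises to a double bond, C5-C4 rises to a double bond, and C6-C5 drops to a single bond. The phenyl group and C6 stand on the same side of the C5-C4 double bond, and C4 is no longer a stereocentre. Nothing was optimised in a solvent model: the gas-phase geometries are kept, and the energy in such a model is computed on them as they are; each barrier stands above the reactant at its lowest located minimum; one level serves throughout, B3LYP-D3(BJ)/def2-SVP, and the energies are electronic. For this step the calculation gives a barrier of 34.4 kcal/mol in a conductor-like polarizable continuum model of acetonitrile and of 35.5 kcal/mol in the SMD (solvation model based on density) continuum model of acetonitrile; the shift with the change of model is +1.1 kcal/mol. Looking at all 493 counted steps of this class, the shifts centre on a median of +0.7 kcal/mol, with eight of ten inside +0.3 kcal/mol to +1.1 kcal/mol; this step belongs to those counted and lies at the upper edge of that span. For a further step that belongs to this class, add 0.7 kcal/mol to its barrier in the conductor-like model of acetonitrile to estimate the one in the SMD model of acetonitrile, in most cases within 0.4 kcal/mol, the farthest that the span runs from its median; the margin is on the shift alone, not on how true either model is; with 0.4 kcal/mol of margin on 0.7 kcal/mol, eight cases of ten share the sign of the shift, while its size runs from +0.3 kcal/mol to +1.1 kcal/mol. Worked through for this step, 34.4 kcal/mol plus 0.7 kcal/mol equals 35.1 kcal/mol; the barrier computed in the SMD model of acetonitrile is 35.5 kcal/mol; the gap, 0.4 kcal/mol, lies inside the margin; the barrier in the conductor-like model of acetonitrile, left as it is, lies 1.1 kcal/mol from the value computed in the SMD model of acetonitrile.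

How often such an estimate holds was counted on some computed cases of the class; for further cases it may hold less often.

On the same geometries the more reliable ωB97M-V/def2-TZVP puts this step's gas-phase barrier 8.1 kcal/mol higher than B3LYP-D3(BJ)/def2-SVP does.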